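Two molecules are drawn: a ketone that bears a methyl group and a hydroxyethyl chain, and a small partner with a formally negative carbon next to a formally positive, protonated nitrogen. The labelled reaction is `C[C:7](=[O:10])[CH2:4][CH2:9]O.C[C-:2]=[NH2+:5]>>[H]/[N:5]=[C:2](\C)[CH2:4][C:7](C)([OH:10])[CH2:9]O`. Three bonds form, C4-C2, C7-C9 and O10-H5, and two break, C9-C4 and N5-H5. The product is an imine with a tertiary alcohol in its chain.

Partner A is `C[C-:2]=[NH2+:5]`, which bears C2, N5 and H5, and partner B is `C[C:7](=[O:10])[CH2:4][CH2:9]O`, which bears C4, C7, C9 and O10.

For the starting geometry of the ketone and the protonated nitrogen species, where the path begins, the two partners lie side by side in one complex.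

The Wiberg bond orders (IAO basis, at B3LYP-D3(BJ)/def2-SVP) of the bonds that change, each at the reactant end of the path, at the transition state and at the product end: C4-C2 0.01, 0.32, 1.00; C7-C9 0.00, 0.35, 0.96; O10-H5 0.04, 0.10, 0.75; C9-C4 1.00, 0.29, 0.00; N5-H5 0.85, 0.78, 0.12; C7-O10 1.75, 1.32, 0.96.

C9-C4 is the bond between the two methylene groups of the hydroxyethyl chain, and O10-H5 joins the carbonyl oxygen to the hydrogen that the nitrogen carries at the start. In the calculation, at the transition state C9-C4, which breaks, has gone through 71% of its change in bond order, the most among the bonds that form or break, and O10-H5, which forms, through 8%, the least.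

Atom by atom, the IAO charge, at B3LYP-D3(BJ)/def2-SVP, in e at the reactant end of the path, the transition state, the product end: C2 -0.13, -0.02, 0.21; C4 -0.30, -0.20, -0.28; C9 -0.02, -0.06, -0.03; C7 0.41, 0.29, 0.23; O10 -0.46, -0.60, -0.57; H5 0.28, 0.29, 0.33; N5 -0.32, -0.31, -0.43.

O10 is the carbonyl oxygen of the ketone, drawn as a hydroxyl oxygen in the product. By the computed charges, the largest shift toward negative charge among the named atoms on the way to the transition state is O10's: 0.14 e.

C2 is the formally negative carbon, flanked by a methyl group and N5, and C4 is the methylene group next to the carbonyl carbon. For these atoms, the two largest shifts toward positive charge among the named atoms on the way to the transition state are C2's and C4's: 0.11 e and 0.10 e.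

With C2, N5 and H5 counted as one fragment along with its methyl group, partner A as a whole bears a net charge of +0.21 e at the transition state: it has given up that much negative charge to the other partner.

Reactant end of the path, transition state, product end: in that order, the sum of the Wiberg orders of the changing bonds that end at one atom: O10 (O10-H5 and C7-O10): 1.79, 1.42, 1.71, the transition state's the lowest of the three; C4 (C4-C2 and C9-C4): 1.01, 0.61, 1.00, the transition state's the lowest of the three.

For the passage in which the methylene group C4 changes its neighbour from C9 to C2, the calculation gives a barrier of 49.5 kcal/mol in electronic energy above the separated molecules at ωB97M-V/def2-TZVP//B3LYP-D3(BJ)/def2-SVP in the gas phase.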